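`CCC[CH2:6][OH:4].Fc1ccccc1[N:2]=[CH2:3]`

Two bonds have to be made, H6-C3 and H4-N2, and two have to be broken, H6-C6 and O4-H4, in the reaction `CCC[CH2:6][OH:4].Fc1ccccc1[N:2]=[CH2:3]>>CCC[CH:6]=[O:4].Fc1ccccc1[NH:2][CH3:3]`. As drawn, from left to right, this step is an uncatalysed transfer of two hydrogens from an alcohol to an imine. The alcohol `CCC[CH2:6][OH:4]` is a straight four-carbon chain that ends in C6, and C6 bears O4, H6 and a second hydrogen. O4 bears H4. The imine `[CH2:3]=[N:2]c1ccccc1F` has a double bond between N2 and the methylene carbon C3, and N2 is joined to a benzene ring that carries fluorine on the ring carbon next to the one bonded to N2. H4 leaves oxygen for nitrogen, and H6 leaves carbon for carbon: C6 and O4 each give up one hydrogen, and C3 and N2 each take one up. As drawn, C6-O4 rises to a double bond in the aldehyde `CCC[CH:6]=[O:4]`, and C3-N2 drops to a single bond in the secondary amine `[CH3:3][NH:2]c1ccccc1F`, where C3 has become a methyl group on N2. The propyl chain on C6 and the fluorinated ring on N2 keep all their drawn bonds.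

For the energies of this path, unless the sentence names something else, read every energy as electronic energy at B3LYP-D3(BJ)/def2-SVP in the gas phase and every barrier as measured from the complex of the two partners. For the bonds, bond orders are Wiberg bond orders in the IAO basis and charges are IAO charges. The path runs in one stage. H6 and H4 are the atoms to look at on the climb, and at 25% of the stretch of the path in which the bonds change, the electronic energy at B3LYP-D3(BJ)/def2-SVP in the gas phase is 16.1 kcal/mol above the complex of the two partners, with H6-C3 at 1.74 Å (bond order 0.10), H4-N2 at 1.54 Å (0.19), H6-C6 at 1.12 Å (0.84), O4-H4 at 1.00 Å (0.69).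

Where on the path does the transition state lie? The transition state is reached at 51% of the stretch of the path in which the bonds change. How high is the barrier to it? The calculation gives a barrier of 27.0 kcal/mol at B3LYP-D3(BJ)/def2-SVP in the gas phase, in electronic energy, above the complex of the two partners. Beside it stands a barrier of 33.0 kcal/mol at ωB97M-V/def2-TZVP//B3LYP-D3(BJ)/def2-SVP in the gas phase, in electronic energy, above the complex of the two partners. How far have H6-C3, H4-N2, H6-C6 and O4-H4 moved at the transition state? The four forming and breaking bonds have made 47% of their change in bond order at the transition state, on average: by that measure (under 40% early, over 60% late) it is central; where it lies on the way, in per cent of the stretch, is another measure. The bonds to look at there are H6-C6 and O4-H4, which break, and H6-C3 and H4-N2, which form, and at 51% of the stretch of the path in which the bonds change, the electronic energy at B3LYP-D3(BJ)/def2-SVP in the gas phase is 27.0 kcal/mol above the complex of the two partners, with H6-C3 at 1.50 Å (bond order 0.35), H4-N2 at 1.19 Å (0.53), H6-C6 at 1.28 Å (0.58), O4-H4 at 1.28 Å (0.36). From the point at 51% of that stretch the energy has 37.7 kcal/mol yet to fall to the minimum at the product end of the path. The calculation gives a -10.7 kcal/mol reaction energy at B3LYP-D3(BJ)/def2-SVP in the gas phase, in electronic energy, between the minima at the two ends of the path.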